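Let us begin with what the forecaster could see: the two structures, the bonds that change, the level and the medium. It could see no number of the calculation. We put the step on the board: `[CH:6]#[N+:9][CH2-:7].COC(OC)/[CH:5]=[CH:8]\C>>COC(OC)[C@@H:5]1[CH:6]=[N:9][CH2:7][C@@H:8]1C`. The step drawn here, read from left to right, is a 1,3-dipolar cycloaddition of a nitrile ylide to an alkene. Partner A is `[CH:6]#[N+:9][CH2-:7]`, which bears C6, C7 and N9, and partner B is `C/[CH:8]=[CH:5]\C(OC)OC`, which bears C5 and C8.

Let us read the drawing together. The dimethyl acetal group stands on C5 and the methyl group stands on C8. Two bonds form, C6-C5 and C7-C8. C5-C8 drops to a single bond. The product is a five-membered ring with one nitrogen in it. C6 and N9 are joined there by a double bond.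

The forecaster judged partner A a highly reactive dipole and partner B an alkene close to neutral. It reasoned that the acetal and the methyl group would add some cost to the barrier. It guessed a figure for that barrier from the complex of the two partners. The forecaster pictured C7 as the nucleophilic end that would engage the alkene first, but was probably mistaken about which end is nucleophilic: in a simple nitrile ylide that is usually the nitrile carbon, C6. It expected C7-C8 to be the shorter forming bond. It reasoned that C6-C5 would trail because the ylide would have to bend and rehybridize at C6. The forecaster judged the step strongly exothermic and expected little distortion of either partner. It concluded that the transition state would be early.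

We turn to the optimised saddle point, and it comes with a single imaginary frequency of 367i cm-1. The path has a single stage. The optimised structure has C6-C5 at 2.41 Å at the transition state. The forecast of 2.55 Å for C6-C5 proved 0.14 Å too long, which counts as a hit. On the other side of the forming ring we read C7-C8 at 2.51 Å. The forecast of 2.25 Å for C7-C8 proved 0.26 Å too short. The guess that C7-C8 would be the shorter forming bond did not hold. For comparison, the finished ring has C6-C5 at 1.52 Å at the product end of the path and C7-C8 at 1.55 Å.

How far have these bonds come at the saddle point? The bond orders are of Wiberg's kind, in the IAO basis and the charges are IAO charges, at B3LYP-D3(BJ)/def2-SVP. In those terms the structure carries a C6-C5 bond order of 0.23 at the transition state and a C7-C8 bond order of 0.23. Within the partners it shows a C5-C8 bond order of 1.66 and an N9-C7 bond order of 1.45. On average the two forming bonds stand at 23% of their change in bond order. The blind forecast that the transition state would be early holds: the transition state is early.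

Next, the balance between the two new bonds. At the transition state, C7-C8 and C6-C5 are about equally far along, and the calculation assigns a synchronicity of 0.99 at the transition state. Of the stretching of the two forming bonds in the imaginary mode, C6-C5 makes up 47%.

What does this step cost, and what does it release? We need a convention for the energies: what follows is electronic energy at PBE0-D3(BJ)/def2-TZVP on geometries from B3LYP-D3(BJ)/def2-SVP in the gas phase, with each barrier counted from the complex of the two partners, wherever nothing else is named. Over the whole step the calculation arrives at a -74.7 kcal/mol reaction energy at PBE0-D3(BJ)/def2-TZVP//B3LYP-D3(BJ)/def2-SVP in the gas phase, in electronic energy, between the minima at the two ends of the path. Then we split the saddle point into its partners. The electronic distortion energy of partner B at B3LYP-D3(BJ)/def2-SVP in the gas phase, 6.1 kcal/mol, is smaller than that of partner A, 10.7 kcal/mol. Against that stands an electronic interaction energy of -11.5 kcal/mol between the two distorted partners at the transition state at B3LYP-D3(BJ)/def2-SVP in the gas phase. The orbitals of the separate partners belong on the board as well: the gap from the HOMO of partner A to the LUMO of partner B at B3LYP-D3(BJ)/def2-SVP, 6.1 eV, is smaller than the gap from the HOMO of partner B to the LUMO of partner A at B3LYP-D3(BJ)/def2-SVP, 6.5 eV.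

How high is the climb? The barrier in electronic energy above the complex of the two partners in the gas phase, always with the saddle point and the minima on both sides as optimised at B3LYP-D3(BJ)/def2-SVP, comes to 11.0 kcal/mol at B3LYP-D3(BJ)/def2-SVP, 9.4 kcal/mol at B3LYP-D3(BJ)/6-31G(d), 10.9 kcal/mol at ωB97M-V/def2-TZVP, 12.7 kcal/mol at ωB97X-D/def2-SVP and 9.1 kcal/mol at PBE0-D3(BJ)/def2-TZVP. The blind forecast of 9.0 kcal/mol for the barrier in electronic energy above the complex of the two partners at PBE0-D3(BJ)/def2-TZVP//B3LYP-D3(BJ)/def2-SVP in the gas phase proved 0.1 kcal/mol too low, which counts as a hit.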